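Start at the reactant end of the path and accept only what the drawing shows: `C[Si](C)(C)Oc1cn[c:3]([N:6]=[N+:1]=[N-:7])[n:2]c1>>C[Si](C)(C)Oc1cn[c:3]2[n:6][n:1][n:7][n:2]2c1`. As drawn, from left to right, this step is an azide-tetrazole ring closure.

Check the left side atom by atom. It holds a six-membered ring with two nitrogens and four carbons. C3 stands in that ring, and N2 is one of its neighbours; the other ring neighbour of C3 is an unlabelled nitrogen. On the ring carbon opposite C3 sits an oxygen that carries the trimethylsilyl group. Outside the ring, C3 bears a chain of three nitrogens. N6 is the atom bound to C3, N1 is the middle atom with a formal positive charge, and N7 is the free end with a formal negative charge.

Now the right side. It shows two rings that share an edge, a six-membered one and a five-membered one. The new ring is made of C3, N6, N1, N7 and N2. Both formal charges have gone from the drawing. Compare the two sides, and one drawn bond is new: N2-N7 forms. No bond breaks as drawn. The oxygen and its trimethylsilyl group keep the same connections on both sides.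

Numbers need definitions before anyone leans on them. For the bonds, the bond orders are of Wiberg's kind, in the IAO basis and the charges are IAO charges. For the energies, unless something else is named, barriers are counted from the minimum at the reactant end of the path and given in electronic energy, in the gas phase, at B3LYP-D3(BJ)/def2-SVP.

What are the distance and the bond order of N2-N7 on the climb? In the calculation, once 27% of the stretch of the path in which the bonds change lies behind, the electronic energy at B3LYP-D3(BJ)/def2-SVP in the gas phase has come to 23.1 kcal/mol above the minimum at the reactant end of the path; N2-N7 measures 2.15 Å (bond order 0.25).

Where does the transition state lie? The transition state is reached at 49% of the stretch of the path in which the bonds change.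

How far has the bond change come at that saddle point? Judged by how far the bond change has come at the transition state, 39% (under 40% early, over 60% late), the transition state is early; the per cent of the stretch says where it lies on the way, which is another measure.

And how high is it? The computed climb comes to a barrier of 25.1 kcal/mol in electronic energy above the minimum at the reactant end of the path at B3LYP-D3(BJ)/def2-SVP in the gas phase. Beside it stands a barrier of 24.3 kcal/mol in electronic energy above the minimum at the reactant end of the path at ωB97M-V/def2-TZVP//B3LYP-D3(BJ)/def2-SVP in the gas phase.

Then N2-N7 once more: what length and bond order does the far slope show? Here, once 76% of the stretch of the path in which the bonds change lies behind, the electronic energy at B3LYP-D3(BJ)/def2-SVP in the gas phase has come to 20.2 kcal/mol above the minimum at the reactant end of the path; N2-N7 measures 1.65 Å (bond order 0.85). The path goes on beyond the point at 76% of that stretch: the energy there is still 14.6 kcal/mol above the minimum at the product end of the path. The calculation gives a reaction energy of 5.6 kcal/mol in electronic energy between the minima at the two ends of the path at B3LYP-D3(BJ)/def2-SVP in the gas phase.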